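Between the two sides of `c1ccc([N+:5]([CH-:1][CH:6]=[CH2:4])=[CH2:9])cc1>>c1ccc([N:5]2[CH:1]=[CH:6][CH2:4][CH2:9]2)cc1`, one bond has to be made, C9-C4, and no bonded pair of atoms comes apart. The rest of the change lies in the bond orders as drawn. N5-C9 drops to a single bond, C6-C4 drops to a single bond, and C1-C6 rises to a double bond.

On the left, `[CH2:4]=[CH:6][CH-:1][N+:5](=[CH2:9])c1ccccc1` holds an open chain running through C9, N5, C1, C6 and C4. N5 carries the phenyl ring and a formal positive charge, C1 carries a formal negative charge, and C9 and C4 are both terminal methylene carbons. On the right, `C1=CN(c2ccccc2)CC1` carries no formal charge. Its new ring has five members, and the phenyl ring stays on the nitrogen. As drawn, from left to right, this step is a 1,5-electrocyclisation of a C-vinyl azomethine ylide.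

Several matters are open at this point. How high is the saddle point that separates these two structures? Does that height stay put when the functional or the basis set is exchanged on unchanged geometries? What happens to it when a continuum solvent enters? And where does the path end, relative to its start? Each of the first three questions concerns one and the same saddle point. The word barrier therefore needs a definition before it carries a value.

For the energies discussed here, what follows is electronic energy at ωB97M-V/def2-TZVP on geometries from B3LYP-D3(BJ)/def2-SVP in the gas phase wherever nothing else is named, with each barrier counted from the minimum at the reactant end of the path. On that footing, the ring closure passes its saddle point with a barrier of 8.3 kcal/mol in electronic energy above the minimum at the reactant end of the path at ωB97M-V/def2-TZVP//B3LYP-D3(BJ)/def2-SVP in the gas phase.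

This value is one entry in a set of four, all belonging to the same optimised structures. With the saddle point and the minima on both sides kept as optimised at B3LYP-D3(BJ)/def2-SVP, the barrier in electronic energy above the minimum at the reactant end of the path in the gas phase comes to 8.9 kcal/mol at B3LYP-D3(BJ)/def2-SVP, 9.7 kcal/mol at B3LYP-D3(BJ)/def2-TZVP, 7.8 kcal/mol at PBE0-D3(BJ)/def2-SVP and 8.3 kcal/mol at ωB97M-V/def2-TZVP. Two comparisons can be drawn against the level that supplied the geometries. An exchange of basis set alone is the first: going from B3LYP-D3(BJ)/def2-SVP to B3LYP-D3(BJ)/def2-TZVP//B3LYP-D3(BJ)/def2-SVP, in electronic energy in the gas phase, moves the barrier, counted from the minimum at the reactant end of the path, by 0.8 kcal/mol, which counts as about the same. An exchange of functional at the same basis set is the second: going from B3LYP-D3(BJ)/def2-SVP to PBE0-D3(BJ)/def2-SVP//B3LYP-D3(BJ)/def2-SVP, in electronic energy in the gas phase, lowers the barrier, counted from the minimum at the reactant end of the path, by 1.1 kcal/mol.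

The medium is the last variable treated in this case. Taking the polar nitrile solvent, going from the gas phase to a conductor-like polarizable continuum model of acetonitrile at B3LYP-D3(BJ)/def2-SVP, in electronic energy, moves the barrier, counted from the minimum at the reactant end of the path, by 0.2 kcal/mol, which counts as about the same. A second continuum treatment of that solvent adds another entry: going from the gas phase to the SMD (solvation model based on density) continuum model of acetonitrile at B3LYP-D3(BJ)/def2-SVP, in electronic energy, moves the barrier, counted from the minimum at the reactant end of the path, by 0.4 kcal/mol, which counts as about the same. For the aromatic solvent, going from the gas phase to a conductor-like polarizable continuum model of toluene at B3LYP-D3(BJ)/def2-SVP, in electronic energy, moves the barrier, counted from the minimum at the reactant end of the path, by 0.1 kcal/mol, which counts as about the same. Its companion treatment completes the set: going from the gas phase to the SMD (solvation model based on density) continuum model of toluene at B3LYP-D3(BJ)/def2-SVP, in electronic energy, moves the barrier, counted from the minimum at the reactant end of the path, by 0.3 kcal/mol, which counts as about the same.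

What remains is where the step leads. The ring closure shows a -42.5 kcal/mol reaction energy in electronic energy between the minima at the two ends of the path at B3LYP-D3(BJ)/def2-SVP in the gas phase. The same closure has a -47.7 kcal/mol reaction energy in electronic energy between the minima at the two ends of the path at ωB97M-V/def2-TZVP//B3LYP-D3(BJ)/def2-SVP in the gas phase.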